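Start with what sits where in `C#[C:1][O:6]C/[C:4](O)=[C:2](/C)O>>C#[C:1][C@@:2](C)(O)[C@@:4]1(O)C[O:6]1`. On the left, the alkyne carbon C1 sits on O6, and O6 is tied through a methylene group to C4. C4 bears a hydroxyl group and is double-bonded to C2, which bears a hydroxyl group and a methyl group. The list of changes is plain to read: C2-C1 forms, C4-O6 forms and O6-C1 breaks, while C4-C2 drops to a single bond. The alkyne group ends up on C2, and O6 stays on the methylene group. The drawn product holds a three-membered ring of two carbons and one oxygen.

The forecaster reasoned that the alkyne carbon would have to swing from O6 over to C2. It expected that swing to dominate the transition state, and it expected the ring closure to trail. The forecaster argued that O6 could reach C4 only once the double bond had lost its character and C4 had become electron-poor. The forecaster concluded that C2-C1 would change earlier than C4-O6. It expected C4-O6 to be completed only past the saddle, on a path in two stages through one transition state. The forecaster judged that the product would lie uphill, and it inferred a late transition state. The forecaster reasoned that bending the alkyne and closing the ring would set the height of the barrier, and it guessed a figure for that height.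

Now for the calculation. Unless something else is named, an energy here is an electronic energy at B3LYP-D3(BJ)/def2-SVP in the gas phase, and a barrier is counted from the minimum at the reactant end of the path. By bond order is meant the Wiberg bond order in the IAO basis. Look at C2-C1, C4-O6 and O6-C1 on the way up: 49% into the stretch of the path in which the bonds change, the electronic energy at B3LYP-D3(BJ)/def2-SVP in the gas phase stands at 52.0 kcal/mol above the minimum at the reactant end of the path; C2-C1 is 1.60 Å long (bond order 0.83), C4-O6 is 2.20 Å long (0.09), O6-C1 is 1.41 Å long (0.90).

Where does the transition state lie? The transition state lies at 67% of the stretch of the path in which the bonds change. Concerning how far the bonds have come there, the blind forecast that the transition state would be late does not hold: the three forming and breaking bonds have made 59% of their change in bond order at the transition state, on average: by that measure (under 40% early, over 60% late) it is central; where it lies on the way, in per cent of the stretch, is another measure.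

How high is that saddle? The calculation arrives at a 56.8 kcal/mol barrier in electronic energy above the minimum at the reactant end of the path at ωB97M-V/def2-TZVP//B3LYP-D3(BJ)/def2-SVP in the gas phase. The path itself carries a 58.6 kcal/mol barrier in electronic energy above the minimum at the reactant end of the path at B3LYP-D3(BJ)/def2-SVP in the gas phase. The blind forecast of 50.0 kcal/mol for the barrier in electronic energy above the minimum at the reactant end of the path at B3LYP-D3(BJ)/def2-SVP in the gas phase lies 8.6 kcal/mol under the calculated value.

Do the bonds change together or one after the other? Along the path C2-C1 changes before O6-C1. The blind forecast that C2-C1 would change before C4-O6 along the path holds: along the path C4-O6 lags behind C2-C1. As for the shape of the path, the forecast that the path would run in two stages holds: the path runs in two stages through a single transition state, with no minimum between them.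

Then look at C4-O6 and O6-C1 once more: 98% into the stretch of the path in which the bonds change, the electronic energy at B3LYP-D3(BJ)/def2-SVP in the gas phase stands at 19.3 kcal/mol above the minimum at the reactant end of the path; C2-C1 is 1.47 Å long (bond order 1.01), C4-O6 is 1.57 Å long (0.79), O6-C1 is 2.29 Å long (0.04). The point at 98% of that stretch is not the path's end: its energy stands 17.2 kcal/mol above the minimum at the product end of the path. The calculation gives a reaction energy in electronic energy between the minima at the two ends of the path at B3LYP-D3(BJ)/def2-SVP in the gas phase that comes to 2.1 kcal/mol. B3LYP-D3(BJ)/def2-SVP puts this step's reaction energy too high: on the same geometries ωB97M-V/def2-TZVP gives -4.7 kcal/mol. In electronic energy the path therefore ends below its start, not above.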